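`F[C:9]F.COC(=O)[C:8](Br)=[CH2:1]`

Two fluorine atoms sit on C9, while a bromine atom and a methyl ester group sit on C8, which is doubly bonded to the methylene end C1: `F[C:9]F.COC(=O)[C:8](Br)=[CH2:1]>>COC(=O)[C@:8]1(Br)[C:9](F)(F)[CH2:1]1`. As drawn, from left to right, this step is an addition of a singlet carbene to an alkene (cyclopropanation). The left side holds two separate molecules. `F[C:9]F` is difluorocarbene, in which C9 is bonded to its two fluorine atoms and to nothing else. `[CH2:1]=[C:8](Br)C(=O)OC` is an alkene that carries the methyl ester on C8 through the carbonyl carbon; C8 also bears the bromine atom and has no hydrogen. The right side holds one molecule, `COC(=O)[C@@:8]1(Br)[CH2:1][C:9]1(F)F`, a cyclopropane whose three ring atoms are C1, C8 and C9. Two bonds are new on the product side, C9-C1 and C9-C8, both at the carbene carbon. No bond between atoms is gone: C1-C8, double in the alkene, drops to a single bond. C9 has four neighbours in the product, two fluorine atoms and two ring carbons. C8 also has four neighbours, all different: bromine, the ester carbon, C1 and C9. It is the one stereocentre of the product, drawn with a single configuration. C1 is the methylene carbon of the ring, bonded to C8 and C9. Each reaction energy is taken between the separate, relaxed molecules of the two sides; both levels are run on one set of geometries, from B3LYP-D3(BJ)/def2-SVP; the energies are electronic, in the gas phase. For this step the calculation gives a reaction energy of -49.6 kcal/mol at M06-2X/def2-TZVP and of -46.5 kcal/mol at ωB97M-V/def2-TZVP, a shift of +3.1 kcal/mol. Among the 134 steps counted for this class, the median shift is +2.9 kcal/mol and eight of ten fall between +2.3 kcal/mol and +3.4 kcal/mol; among those counted, this step lies inside that span. For a further step of this class, the class's rule gives that step's reaction energy at ωB97M-V/def2-TZVP as the one at M06-2X/def2-TZVP plus 2.9 kcal/mol, with a margin of 0.6 kcal/mol, as far as that span reaches from the median; such a margin covers the move from one level to the other and says nothing of the error left at the second. On this step: -49.6 kcal/mol plus 2.9 kcal/mol gives -46.7 kcal/mol; the calculation at ωB97M-V/def2-TZVP has -46.5 kcal/mol, a gap of 0.2 kcal/mol, inside the margin.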